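One bond has to be made and one has to be broken in `C/[CH:3]=[CH:8]\[CH2:7][B:1](C)C>>C[C@H:3]([CH:8]=[CH2:7])[B:1](C)C`. B1-C3 forms. B1-C7 breaks. As drawn, from left to right, this step is a 1,3-borotropic shift of an allylboron compound. On the left stands a neutral, open-chain molecule of six carbons and one boron. B1 is three-coordinate: it carries two methyl groups, and C7 is its third carbon. C7 is a methylene carbon with two hydrogens, joined by a single bond to C8. C8 bears one hydrogen and is joined by a double bond to C3. C3 bears one hydrogen and a methyl group. As drawn, the methyl group on C3 and the carbon C7 on C8 stand on the same side of that double bond. The drawing shows no ring, no formal charge and no stereocentre on this side. The two methyl groups on B1 and the methyl group on C3 keep their bonds throughout.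

The reacting atoms are B1 and the three-carbon unit C3, C8, C7. The two ends of that unit differ: C7 is a bare methylene, whereas C3 carries the methyl group. Boron starts on the methylene end and finishes on the methyl-bearing end. In the same step, C7-C8 rises to a double bond and C8-C3 drops to a single bond. On the right, B1-C3 and the C7-C8 double bond are new. C3 now bears boron, a methyl group, a hydrogen and a vinyl group, which makes it a stereocentre, drawn with one defined configuration. C7 is now a terminal methylene, and B1 is again three-coordinate.

Electronic energies in the gas phase, barriers from the reactant at its lowest located minimum; both levels on geometries from B3LYP-D3(BJ)/def2-SVP. This step's barrier is 18.2 kcal/mol at B3LYP/def2-SVP and 17.2 kcal/mol at B3LYP-D3(BJ)/def2-SVP: it moves by -1.0 kcal/mol. Eight of ten of the 47 steps of its class computed alike show a move between -3.0 kcal/mol and -1.5 kcal/mol, with a median of -2.5 kcal/mol: this step lies over the upper end of that span. A next step of this class computed alike: its barrier at B3LYP/def2-SVP plus the class's median, give or take 1.0 kcal/mol, is what to expect at B3LYP-D3(BJ)/def2-SVP: it held in eight of ten or more of these steps. Tried on this step: 15.7 kcal/mol expected, 17.2 kcal/mol found at B3LYP-D3(BJ)/def2-SVP: off by 1.5 kcal/mol, outside the allowance.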